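In `C[C:1](C)=[S+:3][O-:6].C[C:9]#[C:4]c1ccccc1Cl>>C[C:1]1(C)[S:3][O:6][C:4](c2ccccc2Cl)=[C:9]1C`, two methyl groups sit on C1, one methyl group sits on C9, and a phenyl ring bearing chlorine at an ortho position sits on C4. S3 stands between C1 and O6, and O6 has no other neighbour.

The step drawn here, read from left to right, is a 1,3-dipolar cycloaddition of a sulfine (a thiocarbonyl oxide) to an alkyne.

What are the two molecules on the left? The sulfine `C[C:1](C)=[S+:3][O-:6]` holds the three-atom unit C1, S3 and O6, with a double bond from C1 to S3 and a single bond from S3 to O6. Its formal charges are positive on S3 and negative on O6. The alkyne `C[C:9]#[C:4]c1ccccc1Cl` holds a carbon-carbon triple bond, C9-C4, and neither of those two carbons carries hydrogen.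

What stands on the right? The product `C[C:9]1=[C:4](c2ccccc2Cl)[O:6][S:3][C:1]1(C)C` is one neutral molecule with a five-membered ring, made up of C1, S3, O6, C4 and C9 in that order, in which sulfur and oxygen are neighbours.

Which bonds are new, and which are gone? Two bonds form. C1-C9 joins the carbon bearing two methyl groups to the alkyne carbon bearing one methyl group. O6-C4 joins the oxygen to the alkyne carbon bearing the aryl ring. No atom leaves either molecule. C1-S3 drops to a single bond, and C9-C4, drawn triple on the left, is drawn double on the right.

What sits at C1 on the product side? It has four single bonds: to its two methyl groups, to S3 and to C9.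

A reaction energy is the difference between the separate, relaxed molecules of the two sides; the geometries come from B3LYP-D3(BJ)/def2-SVP and stay the same at both levels; electronic energies in the gas phase are used throughout.

For this step the calculation gives a reaction energy of -54.2 kcal/mol at B3LYP-D3(BJ)/def2-SVP and of -44.9 kcal/mol at ωB97M-V/def2-TZVP; that is a shift of +9.3 kcal/mol.

In this class, with 679 steps counted, the median shift is +11.6 kcal/mol and eight of ten fall between +9.0 kcal/mol and +13.7 kcal/mol; this step, one of those counted, lies inside that span.

For a further step in this class, add 11.6 kcal/mol to the value at B3LYP-D3(BJ)/def2-SVP, and the result estimates its reaction energy at ωB97M-V/def2-TZVP, give or take 2.6 kcal/mol (how far the span above reaches from its median); what the margin covers is the shift's spread among the counted steps, not the error of either level.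

Applied to this step, the rule turns -54.2 kcal/mol into -42.6 kcal/mol (plus 11.6 kcal/mol); at ωB97M-V/def2-TZVP the calculation gives -44.9 kcal/mol, 2.3 kcal/mol away, inside the margin.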